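In the reactant `CC[C:1]1=[CH:3][CH:9]=[CH:7][C@H:2]1[B:4](OC)OC`, the ring carbon C2 carries a hydrogen and a boron atom, B4, which bears two methoxy groups. One neighbour of C2, C1, carries an ethyl group, and the other, C7, carries one hydrogen. The ring has five members, with C3-C1 and C7-C9 drawn as double bonds and C2 as its one saturated carbon. The step as drawn leads to `CC[C:1]1=[CH:2][C@H:7]([B:4](OC)OC)[CH:9]=[CH:3]1`. As drawn, from left to right, this step is a [1,5]-sigmatropic shift of a boryl group around a cyclopentadiene ring. The B4-C2 bond breaks and the B4-C7 bond forms. C2-C1 rises to a double bond, and C9-C3 rises to a double bond. C7-C9 drops to a single bond, and C3-C1 drops to a single bond. In the product, C7 is the saturated ring carbon and bears a hydrogen and the boryl group, while C2 bears one hydrogen and stands in the new double bond to C1. On geometries from B3LYP-D3(BJ)/def2-SVP throughout: electronic energies in the gas phase, with barriers from the reactant at its lowest located minimum. From B3LYP-D3(BJ)/def2-SVP to B3LYP-D3(BJ)/def2-TZVP this step's barrier goes from 15.8 kcal/mol to 16.9 kcal/mol: by +1.1 kcal/mol. In its class 92 steps are computed alike, median move +0.8 kcal/mol; eight of ten moves range from +0.3 kcal/mol to +1.5 kcal/mol: this step lies inside that span. Take what B3LYP-D3(BJ)/def2-SVP gives for the barrier of a next step computed alike, add the class's median, and the result estimates the B3LYP-D3(BJ)/def2-TZVP barrier within an allowance of 0.7 kcal/mol: it held in eight of ten or more of these steps. For this step the sum of 15.8 kcal/mol and the median is 16.6 kcal/mol; the barrier at B3LYP-D3(BJ)/def2-TZVP is 16.9 kcal/mol, 0.3 kcal/mol away, within the allowance; without the median the distance is 1.1 kcal/mol. This step is itself among the 92 steps counted.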